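`F[C:3]([C@@H:7]1[CH2:6][CH2:4][C@H:8]([CH2:9][CH2:2]1)[C:5](NCCCc1ccccc1)=[O:1])(F)F`

The part that moves is the cyclohexane ring C8-C9-C2-C7-C6-C4 of `F[C:3]([C@@H:7]1[CH2:6][CH2:4][C@H:8]([CH2:9][CH2:2]1)[C:5](NCCCc1ccccc1)=[O:1])(F)F`. The motion is a cyclohexane ring moving out of its chair. C7 carries the trifluoromethyl group through C3. Across the ring, C8 carries the amide carbon C5, which holds O1 and a nitrogen bearing a chain of methylene groups that ends in a phenyl ring. C9, C2, C6 and C4 are ring methylene carbons with hydrogens alone. A neural network potential named OrbMol v2 provided both geometries and energies. The drawing leaves these questions open. How do C3 and C5 stand on the ring? What shape does the ring reach? Does the amide group stay still while the ring moves? How much pucker does the ring carry at each point? C5 on C8 is equatorial and C3 on C7 is equatorial in the starting chair. The two minima are a chair and a twist-boat. A turn about C5-C8 comes with the motion. At the transition state the total pucker of the ring comes to 0.60 Å; it is 0.58 Å in the chair and 0.79 Å in the twist-boat. What does the step cost in energy? Gas-phase electronic energy is meant, counted from the starting minimum. The path crosses a saddle point 10.6 kcal/mol above the start. The barrier comes from one initial conformer. Counted from the start, the final form is 4.7 kcal/mol higher. The potential was trained to match ωB97M-V/def2-TZVPD. The twist-boat faces a return barrier of 5.9 kcal/mol. The inverted chair lies beyond this step and was left out.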